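The bonds to be made and broken are read from the reaction as drawn, `C[C:8]([O:6][C@@H:5](c1ccncc1)[CH:3]=[CH2:2])=[NH:4]>>C[C:8](=[O:6])[NH:4][CH2:2]/[CH:3]=[CH:5]/c1ccncc1`: N4-C2 forms and O6-C5 breaks. The step drawn here, read from left to right, is a [3,3]-sigmatropic rearrangement of an allylic imidate to an amide (the Overman type). The reactant is the imidate: C8 carries a methyl group, a double bond to N4 and a single bond to O6, and N4 bears one hydrogen. O6 is joined to C5, a stereocentre that also bears one hydrogen, a pyridine ring attached through the carbon opposite the ring nitrogen, and a vinyl group made up of C3 and its terminal methylene C2. The product is the amide. In it, C8-O6 rises to a double bond and N4-C8 drops to a single bond, and N4 is bonded to its hydrogen, C8 and the methylene C2. In the allyl part, C3-C2 drops to a single bond and C5-C3 rises to a double bond. C5 bears one hydrogen and the pyridine ring and is no longer a stereocentre, and C2 and the pyridine ring stand trans across the double bond as drawn. One level serves throughout, B3LYP-D3(BJ)/def2-SVP, and the energies are electronic; the structures are the gas-phase ones throughout, and a solvent model is laid on them in single-point calculations; as its zero a barrier has the reactant at its lowest located minimum. This step has a barrier of 32.7 kcal/mol in the gas phase and one of 30.9 kcal/mol in a conductor-like polarizable continuum model of acetonitrile; the shift with the change of medium is -1.8 kcal/mol. With 395 steps of this class counted, the barrier shifts by a median of -1.9 kcal/mol, in eight of ten steps by -3.3 kcal/mol to -0.4 kcal/mol; this step belongs to those counted and lies within that span. With a further step of the class in view, its barrier in the gas phase less 1.9 kcal/mol stands for the one in the conductor-like model of acetonitrile; the margin on that is 1.5 kcal/mol (so far does the span reach from its median); the margin is as wide as the shift scatters in the class and says nothing of a model's accuracy; at 1.5 kcal/mol the margin is over half of the median's 1.9 kcal/mol: the rule says which way the barrier shifts rather than how far. Taking this step as the case, 32.7 kcal/mol less 1.9 kcal/mol is 30.8 kcal/mol; the barrier computed in the conductor-like model of acetonitrile is 30.9 kcal/mol, so that 0.1 kcal/mol lies between the two, inside the margin; with nothing taken off the gap would be 1.8 kcal/mol.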